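Start with the drawing: `Fc1cccc([C:6]2=[CH:7][CH2:10][CH:1]=[CH:8][CH2:4]2)c1>>Fc1cccc(-[c:6]2[cH:7][cH:10][cH:1][cH:8][cH:4]2)c1.[H][H]`. As drawn, from left to right, this step is a loss of dihydrogen from a cyclohexa-1,4-diene to an arene.

The one substituent on the six-membered carbon ring is a fluorophenyl group, attached at C6, with its fluorine meta to that link. The fluorine stands on the aryl ring, and none of the reacting atoms is on that ring. C6 itself carries no hydrogen.

Going round the ring from C6, the atoms are C7, C10, C1, C8 and C4, and then C6 again. Two double bonds are drawn, C7-C6 and C8-C1. C7, C1 and C8 each carry one hydrogen. The other two ring atoms, C10 and C4, are methylene carbons, and they stand across the ring from each other. Each has two hydrogens, and one of each pair is named here after its carbon: H10 on C10, H4 on C4. The neighbours of C10 are C7 and C1, both alkene carbons with one hydrogen. The neighbours of C4 are C8, also an alkene carbon with one hydrogen, and C6. The aryl-bearing carbon is therefore a direct neighbour of C4, and C10 has no such neighbour.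

Two bonds break, C10-H10 and C4-H4, and one bond forms, H10-H4. No carbon-carbon bond breaks or forms outright. Within the ring, C10-C7, C10-C1, C6-C4 and C4-C8 are single as drawn, and each gains double-bond character. C7-C6 and C8-C1, the two drawn double bonds, give up double-bond character.

What is new in the product is a benzene ring, in which C10 and C4 each bear one hydrogen and C6 bears the fluorophenyl group, which makes the molecule a fluorobiphenyl. H10 and H4 leave as dihydrogen.

Both barriers count from the reactant at its lowest located minimum, at B3LYP-D3(BJ)/def2-SVP, with geometries and harmonic frequencies of that level, as an ideal gas at 298.15 K and 1 atm; in this class one molecule passes through the saddle point. A Gibbs free energy of activation adds to the electronic barrier the changes in zero-point energy, thermal enthalpy and, times minus the temperature, entropy. A correction of -3.9 kcal/mol leads from 46.3 kcal/mol in electronic energy to 42.4 kcal/mol in free energy. 74 reactions of the class are counted: their median correction is -4.0 kcal/mol, and four of five run from -4.3 kcal/mol to -3.5 kcal/mol; here it lies inside that range. What to try on a further reaction of the class: take off 4.0 kcal/mol, allow a margin of 0.5 kcal/mol; at least four cases in five stayed inside that. Here: 42.3 kcal/mol with the median correction, 42.4 kcal/mol by the calculation: 0.1 kcal/mol apart, inside the margin.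

How often such an estimate holds was counted on some computed cases of the class; for further cases it may hold less often.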